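In `CO[C:9]([O:6][CH2:2][C:7](C1CC1)=[CH2:8])=[S:3]>>CO[C:9](=[O:6])[S:3][CH2:8][C:7](C1CC1)=[CH2:2]`, C9 carries a methoxy group, a doubly bonded sulfur S3 and the oxygen O6. O6 joins C9 to the methylene carbon C2, and C2 is bonded to C7, which carries a cyclopropyl group and a double bond to the terminal methylene C8. The cyclopropyl group is a three-membered carbon ring attached to C7 through one of its ring carbons; C2 and C8 each bear two hydrogens, and C7 bears none. As drawn, from left to right, this step is a concerted [3,3] rearrangement of an O-allylic thiono compound to the S-allylic thiolo compound. Reactant and product are neutral isomers. S3 and C8 stand at the two ends of the chain S3, C9, O6, C2, C7, C8, and the new bond S3-C8 forms between them. The bond O6-C2 breaks. C9-O6 rises to a double bond and S3-C9 drops to a single bond; at the other end of the chain, C2-C7 rises to a double bond and C7-C8 drops to a single bond. At the saddle point the reacting atoms form a ring of six atoms, in the chair form. The product has S3 as the link between C9 and the methylene C8, O6 as a carbonyl oxygen on C9, and C2 as the new terminal methylene on C7. The two barriers are taken from the reactant at its lowest located minimum; one level serves throughout, B3LYP-D3(BJ)/def2-SVP, for geometries and harmonic frequencies too; free energies are for an ideal gas at 1 atm, 298.15 K; in this class one molecule passes through the saddle point. To reach a free energy of activation the electronic barrier is corrected for zero-point energy, for thermal enthalpy and, through minus the temperature times its change, for entropy. In free energy the barrier of this step reads 25.5 kcal/mol, in electronic energy 26.2 kcal/mol: they differ by the correction, -0.7 kcal/mol. Among 236 steps of this class the correction runs from -1.6 kcal/mol to -0.1 kcal/mol in four cases of five, with -0.9 kcal/mol as its median; the step told here lies inside that range. Taking 0.9 kcal/mol off the electronic barrier of each of these steps gave the one in free energy to within 0.8 kcal/mol in at least four cases in five: the margin to keep. Tried on this step: 26.2 kcal/mol with 0.9 kcal/mol taken off comes to 25.3 kcal/mol; the calculation gives 25.5 kcal/mol: 0.2 kcal/mol off, inside the margin.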